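The bonds that have to be made in `C[C:5]#[N+:8][S-:7].FC(F)(F)Oc1ccc([C:1]#[N:9])cc1>>C[c:5]1[n:8][s:7][c:1](-c2ccc(OC(F)(F)F)cc2)[n:9]1` are C5-N9, which forms at one end of the new connection between the two molecules, and S7-C1, which forms at the other; no bond has to be broken outright.

The step drawn here, read from left to right, is a 1,3-dipolar cycloaddition of a nitrile sulfide to a nitrile.

The nitrile sulfide `C[C:5]#[N+:8][S-:7]` is a chain of three reacting atoms, C5, N8 and S7 in that sequence. C5 carries a methyl group and is triple-bonded to N8. N8 bears the formal positive charge and S7, at the end of the chain, the formal negative charge, so the molecule as a whole is neutral. The two ends of this chain, C5 and S7, are the atoms that take up new partners, while N8 between them takes up none.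

The nitrile `[N:9]#[C:1]c1ccc(OC(F)(F)F)cc1` offers a cyano group, with C1 triple-bonded to N9 and C1 also attached to a benzene ring. Opposite the cyano group on that six-membered ring stands a trifluoromethoxy group, an oxygen joined to the ring and to a carbon bearing three fluorine atoms. Neither the benzene ring, nor the trifluoromethoxy group, nor the methyl group holds a bond that changes in this step.

The carbon end of the chain thus meets the nitrogen of the cyano group, and the sulfur end meets its carbon. In the product `C[c:5]1[n:8][s:7][c:1](-c2ccc(OC(F)(F)F)cc2)[n:9]1`, the new bonds C5-N9 and S7-C1 close a five-membered ring of C5, N8, S7, C1 and N9. C5 there bears the methyl group, C1 bears the substituted benzene ring, the formal charges are gone, and C5-N8 and N9-C1, each triple in its reactant, are ring bonds of reduced order.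

B3LYP-D3(BJ)/def2-SVP, gas phase, for energies, geometries and harmonic frequencies alike; in this class two molecules meet at the saddle point, and both barriers count from the separated molecules.

Added here is the change in zero-point energy, the energy that a molecule's vibrations keep even at absolute zero.

This reaction's barrier: 3.3 kcal/mol in electronic energy, 4.1 kcal/mol with zero-point energy; the correction is +0.8 kcal/mol.

Over 30 counted reactions of the class: a median of +0.9 kcal/mol, +0.6 kcal/mol to +1.3 kcal/mol for four in five.

For a further reaction of the class: its electronic barrier plus 0.9 kcal/mol, margin 0.4 kcal/mol: enough in at least four of five counted reactions.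

Here: 3.3 kcal/mol plus 0.9 kcal/mol makes 4.2 kcal/mol, against 4.1 kcal/mol computed: 0.1 kcal/mol apart, inside the margin.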